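The reaction as drawn is `CC(=O)C[CH2:3][C:1](C)(C)[Se@@:6](C)=[O:2]>>CC(=O)C[CH:3]=[C:1](C)C.C[Se:6][OH:2]`. C1 carries two methyl groups and is bonded to Se6, which holds a methyl group of its own and the doubly bonded O2. The neighbouring carbon C3 bears H3 and a methylene group, and that methylene group leads on to a ketone carbonyl with a methyl group on its far side. As drawn, from left to right, this step is a selenoxide syn elimination. The drawing marks three bonds that must change: H3-O2 forms, H3-C3 breaks and C1-Se6 breaks. Read along the bonds, the atoms run from H3 through C3, C1 and Se6 to O2, so the hydrogen at one end of this chain moves to the atom at the other end. With H3 and Se6 gone from the carbon skeleton, C3-C1 rises to a double bond in `CC(=O)CC=C(C)C`. The methyl group on Se6 stays in place, and the selenium-oxygen bond is drawn double in the reactant and single in `C[Se]O`.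

The changes are followed here through lengths and bond orders; by bond order is meant the Wiberg bond order in the IAO basis. What follows is electronic energy at B3LYP-D3(BJ)/def2-SVP in the gas phase, with each barrier counted from the minimum at the reactant end of the path, wherever nothing else is named. The path has a single stage. The bonds to look at on the climb are H3-O2, H3-C3 and C1-Se6. 24% into the stretch of the path in which the bonds change, the electronic energy at B3LYP-D3(BJ)/def2-SVP in the gas phase stands at 9.1 kcal/mol above the minimum at the reactant end of the path; H3-O2 is 1.74 Å long (bond order 0.11), H3-C3 is 1.13 Å long (0.82), C1-Se6 is 2.43 Å long (0.62). Where does the transition state lie? The transition state lies at 49% of the stretch of the path in which the bonds change. In the calculation, the climb to the transition state comes out as a barrier of 15.0 kcal/mol in electronic energy above the minimum at the reactant end of the path at B3LYP-D3(BJ)/def2-SVP in the gas phase. Beside it stands a barrier of 22.6 kcal/mol in electronic energy above the minimum at the reactant end of the path at ωB97M-V/def2-TZVP//B3LYP-D3(BJ)/def2-SVP in the gas phase. How far have the three bonds come at that point? At the transition state the three forming and breaking bonds stand, on average, at 46% of their change in bond order; under 40% counts as early and over 60% as late, so it is central; the per cent of the stretch measures something else, the place on the way. Do H3-C3 and H3-O2 change together or one after the other? Along the path H3-C3 and H3-O2 change together. And where does C1-Se6 stand on the stretch? C1-Se6 is half changed at 49% of the stretch of the path in which the bonds change. Past the saddle point, the atoms to look at are H3 and O2, and Se6 at C1. 98% into the stretch of the path in which the bonds change, the electronic energy at B3LYP-D3(BJ)/def2-SVP in the gas phase stands at 1.6 kcal/mol below the minimum at the reactant end of the path; H3-O2 is 0.98 Å long (bond order 0.80), H3-C3 is 1.92 Å long (0.07), C1-Se6 is 2.93 Å long (0.06). The path goes on beyond the point at 98% of that stretch: the energy there is still 8.4 kcal/mol above the minimum at the product end of the path. The step comes out with a -10.0 kcal/mol reaction energy in electronic energy between the minima at the two ends of the path at B3LYP-D3(BJ)/def2-SVP in the gas phase.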